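The bonds to be made in `C[C-:1](C)[N+:6]#[CH:8].N#CC[N:2]=[CH2:3]>>C[C:1]1(C)[N:6]=[CH:8][CH2:3][N:2]1CC#N` are C8-C3 and C1-N2. No bond is drawn as breaking, C3-N2 drops to a single bond, and N6-C8 drops from a triple to a double bond. The product, `CC1(C)N=CCN1CC#N`, holds a five-membered ring.

What differs between the two reactions is one group on C8: hydrogen in `[CH:8]#[N+:6][C-:1](C)C`, methyl in `C[C:8]#[N+:6][C-:1](C)C`. The other partner, `[CH2:3]=[N:2]CC#N`, is common to both. C8 and C1 belong to one molecule, joined through N6; C3 and N2 are the ends of the double bond in the other. C8 takes one of the new bonds: the group sits on a reacting atom, not next to one.

Three things have to be known before anything can be said about that group. What does it do to the barrier? Does a difference show at C8-C3 alone, or at C1-N2 as well? And where does the step end?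

Any energy needs its terms stated, and here energies are given in electronic energy at ωB97M-V/def2-TZVP//B3LYP-D3(BJ)/def2-SVP in the gas phase and a barrier is counted from the separated molecules, unless something else is named. On the barrier the calculation is plain: from the hydrogen member to the methyl member the barrier in electronic energy above the separated molecules at ωB97M-V/def2-TZVP//B3LYP-D3(BJ)/def2-SVP in the gas phase goes down by 1.8 kcal/mol, from -0.8 kcal/mol to -2.6 kcal/mol. Is that gap tied to one method? A second calculation puts the same pair side by side: the barrier in electronic energy above the separated molecules at B3LYP-D3(BJ)/def2-SVP in the gas phase for the methyl member, -6.5 kcal/mol, is lower than that for the hydrogen member, -4.3 kcal/mol.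

A barrier names no structure, and the transition states have to be inspected. Any word on bond progress needs a definition too: bond orders are Wiberg bond orders in the IAO basis, at B3LYP-D3(BJ)/def2-SVP. Where does each saddle point stand on its path? In the calculation, the transition state is early in both members.

The group stands on C8. The bond to ask about next is C8-C3. What is its length in each member? In the optimised structures, C8-C3 at the transition state of the methyl member, 2.27 Å, is longer than that bond at the transition state of the hydrogen member, 2.19 Å.

C1 stands one atom away from C8, with N6 between them. Does C1-N2 differ between the members as well? The computed geometries show that C1-N2 at the transition state of the methyl member, 2.71 Å, is longer than that bond at the transition state of the hydrogen member, 2.62 Å.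

Lengths alone leave open how the two forming bonds share the change. What of their progress, and how evenly do they move? Here the calculation finds that the two members are about the same in the mean share of their change in bond order that the two forming bonds have made and the synchronicity, all at the transition state.

What remains is the end of the step, where the ring is closed. Across the pair, the reaction energy in electronic energy between the separate, relaxed molecules of the two sides at ωB97M-V/def2-TZVP//B3LYP-D3(BJ)/def2-SVP in the gas phase for the methyl member, -72.3 kcal/mol, is lower than that for the hydrogen member, -69.3 kcal/mol.

One question is left, and it joins two of the findings. Does the C1-N2 distance go along with the barrier in this pair?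

In this pair the lower barrier in electronic energy above the separated molecules at ωB97M-V/def2-TZVP//B3LYP-D3(BJ)/def2-SVP in the gas phase goes with the longer C1-N2 distance at the transition state.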